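Two bonds have to form in `C/[CH:5]=[CH:4]/[CH:9]=[CH2:6].O=C1C=CC(=O)[CH:7]=[C:3]1F>>C[C@@H:5]1[CH:4]=[CH:9][CH2:6][C@@H:7]2C(=O)C=CC(=O)[C@:3]12F`: C6-C7 and C5-C3. C7-C3 drops to a single bond. C6-C9 drops to a single bond. C4-C5 drops to a single bond. C9-C4 rises to a double bond.

That is the methyl member, with the diene `[CH2:6]=[CH:9]/[CH:4]=[CH:5]/C` and the dienophile `O=C1C=CC(=O)[C:3](F)=[CH:7]1`. The methoxy member has the diene `[CH2:6]=[CH:9]/[CH:4]=[CH:5]/OC` and the same dienophile. One group differs, and it stands on C5. In one member it is the methyl group, in the other the methoxy group. C5 is an atom that takes on a new bond, C5-C3. C6, at the other end of the diene, carries neither group.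

What does this one change do to the barrier? What happens at C5-C3, the bond at the changed atom? And what happens at C6-C7, at the other end?

I need the energies now. The level here is ωB97M-V/def2-TZVP//B3LYP-D3(BJ)/def2-SVP in the gas phase and the kind of energy electronic energy, save where another is named; a barrier is measured from the separated molecules. Going from the methyl member to the methoxy member lowers the barrier in electronic energy above the separated molecules at ωB97M-V/def2-TZVP//B3LYP-D3(BJ)/def2-SVP in the gas phase by 2.4 kcal/mol, from 13.4 kcal/mol to 11.0 kcal/mol.

On to each transition state, where I want the charges and the progress of the bonds. Charges are IAO charges and bond orders are Wiberg bond orders in the IAO basis, at B3LYP-D3(BJ)/def2-SVP. The transition state is early in both members.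

I start with C5-C3, the bond at the changed atom. How far has it come in the methyl member? At the transition state of the methyl member, C6-C7 is further along than C5-C3, and C6-C7 at the transition state of the methyl member, 1.97 Å, is shorter than C5-C3, 2.60 Å. Now the methoxy member, same question. At the transition state of the methoxy member, C5-C3 is less advanced than C6-C7, and C5-C3 at the transition state of the methoxy member, 2.60 Å, is longer than C6-C7, 1.99 Å.

Now C6-C7 and C5-C3 in both members. The two members are about the same in the C6-C7 distance, the C5-C3 distance, the charge on C6 and the charge on C7, all at the transition state.

The charges on the remaining atoms are where I look next. What sits on C5, the atom with the group? The charge on C5 at the transition state of the methyl member, -0.07 e, is more negative than that at the transition state of the methoxy member, 0.12 e. And on C3, the other end of C5-C3? The charge on C3 at the transition state of the methoxy member, 0.19 e, is more negative than that at the transition state of the methyl member, 0.23 e.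

Where does the step end? The reaction energy in electronic energy between the separate, relaxed molecules of the two sides at ωB97M-V/def2-TZVP//B3LYP-D3(BJ)/def2-SVP in the gas phase for the methyl member, -43.1 kcal/mol, is lower than that for the methoxy member, -40.5 kcal/mol.

I go back to the barrier for one last look. The barrier in electronic energy above the separated molecules at B3LYP-D3(BJ)/def2-SVP in the gas phase for the methoxy member, 2.5 kcal/mol, is lower than that for the methyl member, 5.0 kcal/mol.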